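The question: how high is the barrier of the step `C1CC[CH:5]=[N+:4]([O-:9])C1.COCC[C:6]#[CH:2]>>COCC[C:6]1=[CH:2][O:9][N:4]2CCCC[C@H:5]21`, how long are the two new bonds at the transition state, and where on the path does that transition state stand?

On seeing the structures the forecaster thought that both new bonds would form in the same event, with no intermediate on the way. As drawn, from left to right, this step is a 1,3-dipolar cycloaddition of a nitrone to an alkyne. Partner A is `[O-:9][N+:4]1=[CH:5]CCCC1`, which bears N4, C5 and O9, and partner B is `[CH:2]#[C:6]CCOC`, which bears C2 and C6. The ring of partner A holds six atoms. In partner A, a double bond joins C5 to N4, while N4 carries the positive formal charge and O9 the negative one. In partner B, C6 carries the methoxyethyl chain and C2 carries the terminal hydrogen. In the product, C5-C6 and O9-C2 are new bonds, C5-N4 drops to a single bond and C6-C2 is drawn double.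

The forecaster reasoned that the methoxyethyl group on C6 would stand where C5 arrives and that this would push the barrier up. The forecaster mistook C5 for the more nucleophilic end of the dipole, which in a nitrone is the oxygen, and assumed that C5 would be the better-overlapping end, so on that view C5-C6 should run shorter than O9-C2. It thought that the chain on C6 would retard that bond slightly and would leave the ordering in place. Both partial bonds should still be long compared with the final single bonds. The alkyne should be only partly bent, and the nitrone should be only partly pyramidalised. The forecaster concluded that the transition state would stand midway along the path.

Now to the calculation. The path runs in one stage, and the saddle point on it has a single imaginary frequency of 392i cm-1. Of the stretching of the two forming bonds in the imaginary mode, C5-C6 makes up 55%.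

The height of that saddle point is the next matter. Here the level is PBE0-D3(BJ)/def2-TZVP//B3LYP-D3(BJ)/def2-SVP in the gas phase, energies are told in electronic energy and a barrier is measured from the separated molecules, save where something else is named. Reaching the saddle point asks energy of both molecules: the electronic distortion energy of partner A at B3LYP-D3(BJ)/def2-SVP in the gas phase, 11.3 kcal/mol, and that of partner B, 12.2 kcal/mol, are about the same. The contact between the two distorted molecules then enters the balance. The 11.3 kcal/mol of electronic energy to distort partner A, the 12.2 kcal/mol of electronic energy to distort partner B and the electronic interaction energy of -15.6 kcal/mol between them add up to the barrier of 7.9 kcal/mol in electronic energy above the separated molecules at B3LYP-D3(BJ)/def2-SVP in the gas phase.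

Next comes the medium around the molecules. At B3LYP-D3(BJ)/def2-SVP, in electronic energy, the SMD (solvation model based on density) continuum model of acetonitrile in place of the gas phase raises the barrier, counted from the separated molecules, by 3.5 kcal/mol. The second continuum treated is the one of toluene. At B3LYP-D3(BJ)/def2-SVP, in electronic energy, the SMD (solvation model based on density) continuum model of toluene in place of the gas phase raises the barrier, counted from the separated molecules, by 2.5 kcal/mol.

How high is the barrier when the method for the energy changes? Keeping the structures of the saddle point and of the minima on both sides as B3LYP-D3(BJ)/def2-SVP gave them, the barrier in electronic energy above the separated molecules in the gas phase is 7.9 kcal/mol at B3LYP-D3(BJ)/def2-SVP, 16.7 kcal/mol at B3LYP/6-31G(d), 14.5 kcal/mol at M06-2X/def2-TZVP, 13.3 kcal/mol at ωB97M-V/def2-TZVP and 11.5 kcal/mol at PBE0-D3(BJ)/def2-TZVP. The blind forecast of 17.0 kcal/mol for the barrier in electronic energy above the separated molecules at PBE0-D3(BJ)/def2-TZVP//B3LYP-D3(BJ)/def2-SVP in the gas phase turned out 5.5 kcal/mol too high. Beyond the saddle point lies the product, and the whole step comes with a reaction energy that comes to -45.9 kcal/mol between the separate, relaxed molecules of the two sides, in electronic energy at PBE0-D3(BJ)/def2-TZVP//B3LYP-D3(BJ)/def2-SVP in the gas phase.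

The geometry of the saddle point answers the second part of the question. The optimised structure has C5-C6 at 2.25 Å at the transition state, on the way to C5-C6 at 1.53 Å at the product end of the path. The blind forecast of 2.20 Å for C5-C6 at the transition state turned out 0.05 Å too short, which counts as a hit. At the oxygen end the structure has O9-C2 at 2.07 Å, on the way to O9-C2 at 1.37 Å at the product end of the path. The blind forecast of 2.30 Å for O9-C2 at the transition state turned out 0.23 Å too long.

The third part needs the electrons as well as the distances. The bond orders are of Wiberg's kind, in the IAO basis and the charges are IAO charges, at B3LYP-D3(BJ)/def2-SVP. Charge passes between the molecules at the saddle point: partner A has given up 0.06 e of charge at the transition state, and partner B has taken up 0.06 e of charge at the transition state. The oxygen end of the dipole shows a charge of -0.55 e on O9 at the reactant end of the path and a charge of -0.43 e on O9 at the transition state. Within the two molecules, the bonds that were there from the start stand at a C5-N4 bond order of 1.38, a C6-C2 bond order of 2.48 and an O9-N4 bond order of 1.21. For the new bonds, the bond order of C5-C6 at the transition state, 0.31, and that of O9-C2, 0.34, are about the same. C5-C6 and O9-C2 are about equally far along at the transition state, with a synchronicity of 0.98 at the transition state. How far have they come? C5-C6 has covered 32% of the way to its product bond order at the transition state, and O9-C2 has covered 31% of the way to its product bond order. The blind forecast that the transition state would be central does not hold: the saddle point is early.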